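Looking at `C[C:8](=[O:2])[CH:10]=[C:3]=[O:1].FC(F)(F)[C:5]#[CH:7]>>C[c:8]1[o:2][c:5](C(F)(F)F)[cH:7][c:3](=[O:1])[cH:10]1`, the forecaster reasoned that the chain from O2 through C8 and C10 to C3 should serve as the four-atom component, with the alkyne carbons C5 and C7 as the two-atom partner. The step drawn here, read from left to right, is a [4+2] cycloaddition of an alpha-oxoketene with an alkyne to a 4H-pyran-4-one. In the drawing, partner A is `C[C:8](=[O:2])[CH:10]=[C:3]=[O:1]`, which bears O1, O2, C3, C8 and C10, and partner B is `[CH:7]#[C:5]C(F)(F)F`, which bears C5 and C7. Read off the structures, two new bonds form, O2-C5 and C3-C7. C5 carries the trifluoromethyl group, C7 carries a hydrogen, and C8 carries the methyl group. O1 stays on C3 as a carbonyl oxygen in the product. The ring of the product has six members. What remains to be asked is how high the climb to that ring is, how long the two new contacts are at the saddle point, and what kind of transition state lies between the ends.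

The forecaster expected a strongly exothermic step, since the product would gain stabilization from its ring. It reasoned that a step so far downhill should have an early transition state with both new bonds still long. The forecaster argued that the trifluoromethyl group would make the alkyne a poorer partner for the electron-poor ketene unit. It assumed that alkynes would be sluggish in this role in any case. It concluded that the electronic match would be imperfect and the barrier above the encounter complex would still stay passable. The forecaster reasoned that the ketene carbon C3 should be the strongest electrophile present. It expected C3-C7 to be the shorter of the two new contacts at the transition state. It pictured O2 closing the ring afterward in a largely pseudopericyclic fashion, which should leave O2-C5 the longer contact.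

The calculation now takes over from the drawing. Barriers are counted from the complex of the two partners; unless something else is named they are given in electronic energy, in the gas phase, at B3LYP-D3(BJ)/def2-TZVP//B3LYP-D3(BJ)/def2-SVP. The step as a whole comes with a -55.2 kcal/mol reaction energy in electronic energy between the minima at the two ends of the path at B3LYP-D3(BJ)/def2-TZVP//B3LYP-D3(BJ)/def2-SVP in the gas phase. The frontier orbitals are the next thing to look at. The gap from the HOMO of partner B to the LUMO of partner A at B3LYP-D3(BJ)/def2-SVP, 7.2 eV, is larger than the gap from the HOMO of partner A to the LUMO of partner B at B3LYP-D3(BJ)/def2-SVP, 6.7 eV. At the saddle point each partner pays for its new shape. The electronic distortion energy of partner A at B3LYP-D3(BJ)/def2-SVP in the gas phase, 12.7 kcal/mol, is larger than that of partner B, 10.4 kcal/mol. Against that cost stands an electronic interaction energy of -8.3 kcal/mol between the two distorted partners at the transition state at B3LYP-D3(BJ)/def2-SVP in the gas phase. The surrounding medium enters through continuum models. Going from the gas phase to the SMD (solvation model based on density) continuum model of toluene at B3LYP-D3(BJ)/def2-SVP, in electronic energy, raises the barrier, counted from the separated molecules, by 1.3 kcal/mol. Going from the gas phase to the SMD (solvation model based on density) continuum model of acetonitrile at B3LYP-D3(BJ)/def2-SVP, in electronic energy, raises the barrier, counted from the separated molecules, by 2.0 kcal/mol. Keeping the structures of the saddle point and of the minima on both sides as B3LYP-D3(BJ)/def2-SVP gave them, the barrier in electronic energy above the complex of the two partners in the gas phase is 20.5 kcal/mol at B3LYP-D3(BJ)/def2-SVP, 21.0 kcal/mol at B3LYP/6-31G(d), 27.1 kcal/mol at M06-2X/def2-TZVP, 20.7 kcal/mol at PBE0-D3(BJ)/def2-TZVP and 22.2 kcal/mol at B3LYP-D3(BJ)/def2-TZVP. The blind forecast of 20.0 kcal/mol for the barrier in electronic energy above the complex of the two partners at B3LYP-D3(BJ)/def2-TZVP//B3LYP-D3(BJ)/def2-SVP in the gas phase came out 2.2 kcal/mol too low.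

The geometry of the saddle point is the next question. The optimised structure has O2-C5 at 2.10 Å at the transition state. The forecast of 2.45 Å for O2-C5 came out 0.35 Å too long. For the carbon-carbon contact, the computed value is C3-C7 at 2.20 Å. The forecast of 2.05 Å for C3-C7 came out 0.15 Å too short, which counts as a hit. The guess that C3-C7 would be the shorter of the two new contacts did not hold, however, as O2-C5 is the shorter. The finished ring has O2-C5 at 1.35 Å at the product end of the path and C3-C7 at 1.48 Å.

How far the bonding has moved is a matter of bond orders and charges. The charges are IAO charges and the bond orders are of Wiberg's kind, in the IAO basis, at B3LYP-D3(BJ)/def2-SVP. Inside partner B, the saddle point shows a C5-C7 bond order of 2.52 at the transition state. Inside partner A the calculation has an O2-C8 bond order of 1.60, a C10-C3 bond order of 1.45 and a C8-C10 bond order of 1.21. The carbonyl at C3 stands with a C3-O1 bond order of 2.00. In partner B the pair for C5 is a charge of -0.08 e on C5 at the reactant end of the path and a charge of 0.03 e on C5 at the transition state. Its other alkyne carbon has a charge of -0.13 e on C7 at the reactant end of the path and then a charge of -0.24 e on C7 at the transition state. On the side of partner A, the pair for C3 is a charge of 0.50 e on C3 at the reactant end of the path and a charge of 0.45 e on C3 at the transition state. For O2 the same pair is a charge of -0.43 e on O2 at the reactant end of the path and a charge of -0.41 e on O2 at the transition state.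

The two forming bonds remain. The bond order of O2-C5 at the transition state, 0.22, and that of C3-C7, 0.26, are about the same. O2-C5 has covered 20% of the way to its product bond order at the transition state, and C3-C7 has covered 24% of the way to its product bond order. On average the two forming bonds stand at 22% of their change in bond order. Along the path the bonds change in one stage. The blind forecast that the transition state would be early holds: this is an early transition state.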